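Let us start with what sits on the reacting atoms. In the alkene `CS/[CH:1]=[CH:6]/C`, C1 carries the methylthio group and C6 carries a methyl group. In the ring `[cH:5]1[cH:3][n:7][n:10][cH:11][n:8]1`, C3 has N7 and C5 as neighbours, and C11 stands between N10 and N8. We write the whole step on the board: `[cH:5]1[cH:3][n:7][n:10][cH:11][n:8]1.CS/[CH:1]=[CH:6]/C>>CS[C@@H:1]1[C@H:11]2[N:10]=[N:7][C@H:3]([CH:5]=[N:8]2)[C@H:6]1C`. The step drawn here, read from left to right, is a Diels-Alder reaction of an azine with an alkene.

We read off the drawing that C3-C6 and C11-C1 form. In the same drawing C6-C1 drops to a single bond, and N7-N10 rises to a double bond. C5-N8 rises to a double bond as well.

From the structures one would expect the ring, with its three nitrogens, to act as an electron-poor acceptor. The forecaster reasoned that the gas phase would offer no stabilization for separated charges, so it expected a single stage with one saddle. The methylthio group on C1 should donate into the double bond and make C6 the nucleophilic end. The forecaster expected C3-C6 to change before C11-C1 because C1 would be the less nucleophilic end. Losing the ring's stabilization should cost energy, while the match of donor and acceptor would keep the barrier below that of a neutral cycloaddition. The forecaster pictured both new bonds as partial at the saddle, so it judged the transition state central.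

We fix our terms at the board. Energies are given in electronic energy at B3LYP-D3(BJ)/def2-SVP in the gas phase and a barrier is counted from the complex of the two partners, unless something else is named. Charges are IAO charges and bond orders are Wiberg bond orders in the IAO basis.

Let us watch C3-C6 and C11-C1 along the path. 23% of the way along the stretch of the path in which the bonds change, the electronic energy at B3LYP-D3(BJ)/def2-SVP in the gas phase lies 19.5 kcal/mol above the complex of the two partners; C3-C6 measures 2.42 Å (bond order 0.13), C11-C1 measures 2.48 Å (0.11).

Where does the transition state lie? The transition state comes at 53% of the stretch of the path in which the bonds change. The blind forecast that the transition state would be central holds: early or late is judged here by the bond orders: on average the two forming bonds have come 43% of their way at the transition state (early under 40%, late over 60%), which makes it central; the place on the way, in per cent of the stretch, is a second measure.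

How high is the saddle? The calculation finds a barrier of 29.5 kcal/mol in electronic energy above the complex of the two partners at ωB97M-V/def2-TZVP//B3LYP-D3(BJ)/def2-SVP in the gas phase. On the path itself the computed figure is a barrier of 27.3 kcal/mol in electronic energy above the complex of the two partners at B3LYP-D3(BJ)/def2-SVP in the gas phase. The blind forecast of 22.0 kcal/mol for the barrier in electronic energy above the complex of the two partners at B3LYP-D3(BJ)/def2-SVP in the gas phase proved 5.3 kcal/mol too low.

Where do C3-C6 and C11-C1 make their change? C3-C6 has made half of its change by 56% of the stretch of the path in which the bonds change. C11-C1 has made half of its change by 61% of that stretch. The blind forecast that C3-C6 would change before C11-C1 along the path stays open: the calculation does not settle it.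

As for the shape of the path, the forecast that the path would run in one stage holds: the path has a single stage.

Once more we read C3-C6 and C11-C1 in the calculation. 96% of the way along the stretch of the path in which the bonds change, the electronic energy at B3LYP-D3(BJ)/def2-SVP in the gas phase lies 2.9 kcal/mol above the complex of the two partners; C3-C6 measures 1.67 Å (bond order 0.88), C11-C1 measures 1.71 Å (0.86). From the point at 96% of that stretch the energy has 8.1 kcal/mol yet to fall to the minimum at the product end of the path. The calculation gives a reaction energy that comes to -5.2 kcal/mol in electronic energy between the minima at the two ends of the path at B3LYP-D3(BJ)/def2-SVP in the gas phase. B3LYP-D3(BJ)/def2-SVP puts this step's reaction energy too high: on the same geometries ωB97M-V/def2-TZVP gives -11.1 kcal/mol.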